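As drawn, `Fc1c(F)c(F)c([CH:1]2[CH:9]=[CH:6][CH:8]=[CH:4]2)c(F)c1F` is a five-membered carbon ring with two double bonds and one saturated carbon, C1. That carbon bears two things: the hydrogen H1 and the pentafluorophenyl ring. Its ring neighbours are C9 on one side and C4 on the other, each the end of a double bond. In the step, H1-C1 breaks and H1-C4 forms. In the ring, C1-C9 rises to a double bond and C9-C6 drops to a single bond. Likewise C6-C8 rises to a double bond and C8-C4 drops to a single bond. The product `Fc1c(F)c(F)c([C:1]2=[CH:9][CH:6]=[CH:8][CH2:4]2)c(F)c1F` has the aryl group on a doubly bonded carbon, and C4 is now the saturated one.

From the structures alone, the forecaster reasoned that the small ring keeps the two carbons close enough for the hydrogen to bridge them. It thought that the fluorinated aryl group should loosen the bond from C1 to its hydrogen and so ease the climb. The forecaster argued that the aryl ring would gain conjugation with the diene once C1 is trigonal, so the step should release energy.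

A word on bookkeeping comes next: energies are given in electronic energy at ωB97M-V/def2-TZVP//B3LYP-D3(BJ)/def2-SVP in the gas phase, unless something else is named, and a barrier is counted from the reactant at its lowest located minimum. For this hydrogen shift the calculation finds a barrier in electronic energy above the reactant at its lowest located minimum at ωB97M-V/def2-TZVP//B3LYP-D3(BJ)/def2-SVP in the gas phase that comes to 25.0 kcal/mol. On the height of the climb, the blind forecast of 24.0 kcal/mol for the barrier in electronic energy above the reactant at its lowest located minimum at ωB97M-V/def2-TZVP//B3LYP-D3(BJ)/def2-SVP in the gas phase came out 1.0 kcal/mol too low, which counts as a hit. The two sides of the step are separated by a reaction energy of -4.5 kcal/mol in electronic energy between the separate, relaxed molecules of the two sides at ωB97M-V/def2-TZVP//B3LYP-D3(BJ)/def2-SVP in the gas phase. The blind forecast of -4.0 kcal/mol for the reaction energy in electronic energy between the separate, relaxed molecules of the two sides at ωB97M-V/def2-TZVP//B3LYP-D3(BJ)/def2-SVP in the gas phase came out 0.5 kcal/mol too high, which counts as a hit.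

The same saddle point can be quoted in other kinds of energy. With the vibrations counted in, going from electronic energy to electronic energy with zero-point energy at B3LYP-D3(BJ)/def2-SVP in the gas phase lowers the barrier, counted from the reactant at its lowest located minimum, by 2.3 kcal/mol. One step on, going from electronic energy to enthalpy at B3LYP-D3(BJ)/def2-SVP in the gas phase lowers the barrier, counted from the reactant at its lowest located minimum, by 2.5 kcal/mol. The quantity that a chemist usually asks for is a barrier in free energy (harmonic, 1 M) above the reactant at its lowest located minimum at ωB97M-V/def2-TZVP//B3LYP-D3(BJ)/def2-SVP in the gas phase that comes to 23.0 kcal/mol. The treatment of low modes after Grimme lets each vibration's entropy lie between that of a harmonic oscillator and that of a free rotor, closer to the rotor the softer the vibration is, while zero-point energy and enthalpy stay harmonic. Handled that way, the molecule shows a barrier in free energy (low modes after Grimme, 1 M) above the reactant at its lowest located minimum at ωB97M-V/def2-TZVP//B3LYP-D3(BJ)/def2-SVP in the gas phase that comes to 22.9 kcal/mol.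

Then there is the choice of method: keeping the structures of the saddle point and of the minima on both sides as B3LYP-D3(BJ)/def2-SVP gave them, the barrier in electronic energy above the reactant at its lowest located minimum in the gas phase is 23.6 kcal/mol at B3LYP-D3(BJ)/def2-SVP, 26.0 kcal/mol at B3LYP-D3(BJ)/6-31G(d), 22.2 kcal/mol at PBE0-D3(BJ)/def2-TZVP, 25.1 kcal/mol at ωB97X-D/def2-TZVP and 25.0 kcal/mol at ωB97M-V/def2-TZVP. Against the geometry's own level, going from B3LYP-D3(BJ)/def2-SVP to PBE0-D3(BJ)/def2-TZVP//B3LYP-D3(BJ)/def2-SVP, in electronic energy in the gas phase, lowers the barrier, counted from the reactant at its lowest located minimum, by 1.4 kcal/mol. A surrounding medium is the final item, and going from the gas phase to the SMD (solvation model based on density) continuum model of acetonitrile at B3LYP-D3(BJ)/def2-SVP, in electronic energy, moves the barrier, counted from the reactant at its lowest located minimum, by 0.5 kcal/mol, which counts as about the same. For the other solvent, going from the gas phase to the SMD (solvation model based on density) continuum model of toluene at B3LYP-D3(BJ)/def2-SVP, in electronic energy, moves the barrier, counted from the reactant at its lowest located minimum, by 0.4 kcal/mol, which counts as about the same.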